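`C[C:7]([CH:9]=[CH2:1])=[CH2:2].N#C[C:5]#[CH:8]>>C[C:7]1=[CH:9][CH2:1][CH:8]=[C:5](C#N)[CH2:2]1`

`CC[C:7]([CH:9]=[CH2:1])=[CH2:2].N#C[C:5]#[CH:8]>>CC[C:7]1=[CH:9][CH2:1][CH:8]=[C:5](C#N)[CH2:2]1`

Read from left to right, both reactions drawn here are of one class: each is a Diels-Alder reaction with an alkyne as the dienophile.

Both the methyl member and the ethyl member use one alkyne, `[CH:8]#[C:5]C#N`, whose triple bond C8-C5 joins the terminal carbon C8, bearing hydrogen, to C5, which bears the cyano group. Each also has a conjugated diene, `[CH2:1]=[CH:9][C:7](=[CH2:2])C` in the methyl member and `[CH2:1]=[CH:9][C:7](=[CH2:2])CC` in the ethyl member, with its carbon chain running C2, C7, C9, C1 and its double bonds at C7-C2 and C1-C9. In both reactions two bonds form, C1-C8 and C2-C5, and no bond breaks. C9-C7 rises to a double bond, while C1-C9 drops to a single bond and C7-C2 drops to a single bond; the triple bond C8-C5 becomes a double bond. The one group that is changed is the substituent on C7: a methyl group in the methyl member, an ethyl group in the ethyl member. C7 enters neither new bond; it is directly bonded to C2, an atom of the new bond C2-C5. The products are rings of six carbon atoms, `C[C:7]1=[CH:9][CH2:1][CH:8]=[C:5](C#N)[CH2:2]1` from the methyl member and `CC[C:7]1=[CH:9][CH2:1][CH:8]=[C:5](C#N)[CH2:2]1` from the ethyl member, each carrying the cyano group on C5 and the changed group on C7.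

The zero of both barriers is the separated molecules; every barrier below is computed at B3LYP-D3(BJ)/def2-SVP in the gas phase; both kinds of energy are computed on one set of geometries, optimised at B3LYP-D3(BJ)/def2-SVP, with the harmonic frequencies from there; no lower barrier is named where the two lie within 1.0 kcal/mol; for the free energies every molecule counts as an ideal gas at 1 atm and 298.15 K; at the saddle point the two molecules move as one: of two molecules' translation and rotation only one molecule's is left, and the free energy counts that loss where the electronic energy does not.

For the methyl member the barrier in electronic energy is 13.8 kcal/mol, for the ethyl member it is 12.6 kcal/mol: the two lie 1.2 kcal/mol apart, and the ethyl member has the lower barrier.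

The methyl member comes to a barrier of 25.2 kcal/mol in free energy, the ethyl member to one of 24.2 kcal/mol: the two lie 1.0 kcal/mol apart, too close to call.

Between electronic energy and free energy the two barriers move by +11.4 kcal/mol (the methyl member) and +11.6 kcal/mol (the ethyl member); the gap between the two, counted as the ethyl member's barrier less the methyl member's, changes from -1.2 kcal/mol to -1.0 kcal/mol, by 0.2 kcal/mol.

Across 215 counted pairs of 239 reactions in this class, by size, the median move is 12.5 kcal/mol for a barrier and 0.4 kcal/mol for a gap, and eight gaps of ten move by 0.7 kcal/mol or less; taken over the 138 pairs whose gap is called in electronic energy: the same order in free energy in 126, the other order in none, too close to call in 12; this pair is one of those counted.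

With a further pair of the class in view, the estimate of the gap in free energy is the gap in electronic energy, to within 0.7 kcal/mol in eight cases of ten; a barrier by itself moves by 12.5 kcal/mol in the median, at least twice as far as a gap (0.4 kcal/mol); these numbers leave aside how near the harmonic treatment comes to the truth.

This pair's own move of the gap, 0.2 kcal/mol, lies within the 0.7 kcal/mol that covers eight cases of ten; the order of the two is called in electronic energy and too close to call in free energy.

How often such an estimate holds was counted on some computed cases of the class; for further cases it may hold less often.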